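What does this reaction do to its atoms, `C[Si:5](C)(C)[N:6](c1cccc([N+](=O)[O-])c1)[CH:3]=[O:1]>>C[Si:5](C)(C)[O:1]/[CH:3]=[N:6]/c1cccc([N+](=O)[O-])c1`, and how high is the barrier on the way there?

Start with the bonds that have to be made and broken. Si5-O1 forms and Si5-N6 breaks, in the same step. Reactant and product hold the same atoms, so this is an isomerisation.

Take the left side of the arrow. N6 carries three groups: the trimethylsilyl group through Si5, the aryl ring with its nitro group meta to N6, and the formyl carbon C3. C3 bears one hydrogen and a double bond to O1, and O1 has C3 as its one neighbour. Si5 has four neighbours: three methyl carbons and N6.

Now the right side. Si5 keeps its three methyl groups, and its fourth bond goes to O1. N6 and O1 are both bonded to C3, so the silyl group changes place between two neighbours of one carbon. The bonds in between change as well: N6-C3 rises to a double bond and C3-O1 drops to a single bond. C3 keeps its hydrogen on both sides of the arrow. N6 ends with two neighbours, C3 and a ring carbon, and O1 ends with two, C3 and Si5. The product is drawn with O1 and the aryl ring trans across the N6-C3 double bond. The ring and the nitro group carry no labels, and none of their bonds changes in the drawing. That leaves four bonds to follow: one forms, one breaks, and two change order.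

How high is the saddle point between these two structures? Energies are electronic, at B3LYP-D3(BJ)/def2-SVP; the barrier is counted from the minimum at the reactant end of the path; each number in a solvent rests on single points at the gas-phase geometries and is set against the gas phase; 0.5 kcal/mol or less counts as about the same. For this step the calculation finds a barrier of 20.1 kcal/mol in the gas phase. In the conductor-like model acetonitrile raises the barrier by 0.6 kcal/mol and toluene raises it by 0.3 kcal/mol: the second counts as about the same as in the gas phase. In SMD acetonitrile raises the barrier by 0.1 kcal/mol and toluene raises it by 0.1 kcal/mol: both count as about the same as in the gas phase. For each solvent the two continuum models, the conductor-like one and SMD, give barriers within 0.5 kcal/mol of each other. By charge is meant the IAO charge. The labelled atoms are Si5 of the trimethylsilyl group, N6 that carries the aryl ring, C3 of the formyl group and O1 its oxygen; at them Si5-O1 forms, Si5-N6 breaks, N6-C3 rises to a double bond and C3-O1 drops to a single bond. At the transition state the labelled atoms bear about as much charge, signs aside, as at the reactant end of the path. Of every 100 steps computed alike whose labelled atoms bear about as much charge, signs aside, at the transition state, acetonitrile in the conductor-like model lowers the barrier in 46, leaves it about the same in 36 and raises it in 18: this step is one of the 18 with the higher barrier; in SMD acetonitrile leaves this step's barrier about the same.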